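`CC(C)(C)[C:2]#[N+:3][N-:1]C.Cl[C:9]#[CH:7]`

A tert-butyl group sits on C2 and a methyl group on N1, while a chlorine sits on C9 and a hydrogen on C7, in the reaction `CC(C)(C)[C:2]#[N+:3][N-:1]C.Cl[C:9]#[CH:7]>>CC(C)(C)[c:2]1[n:3][n:1](C)[cH:7][c:9]1Cl`. As drawn, from left to right, this step is a 1,3-dipolar cycloaddition of a nitrile imine to an alkyne.

Here is how I read the step, going through the molecules one at a time. The nitrile imine `C[N-:1][N+:3]#[C:2]C(C)(C)C` offers a chain of three atoms, C2, N3 and N1. C2 has the tert-butyl group on one side, attached through a quaternary carbon that carries three methyl groups and no hydrogen. On its other side C2 is triply bonded to N3. N3 carries the formal positive charge and has no group of its own. N1 carries the formal negative charge and the methyl group.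

The alkyne `[CH:7]#[C:9]Cl` is the smaller partner: two carbons joined by a triple bond, with one substituent on each. C9 holds the chlorine and C7 keeps the terminal hydrogen. Both carbons of the triple bond are reacting atoms, and each one ends up bonded to an end of the three-atom chain.

Now the product, `Cn1cc(Cl)c(C(C)(C)C)n1`. Its ring has five atoms: three carbons and two neighbouring nitrogens. The formal charges of the nitrile imine are gone from the drawing, and the product is neutral as drawn.

Two bonds form. C2-C9 forms between the carbon with the tert-butyl group and the carbon with the chlorine. N1-C7 forms between the nitrogen with the methyl group and the carbon with the hydrogen. That orientation places the tert-butyl group and the chlorine on neighbouring ring carbons, and the methyl group on the nitrogen next to the ring carbon with the hydrogen.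

No bond breaks as drawn. C2-N3 is a triple bond in the nitrile imine and a ring bond in the product. C9-C7 is likewise a triple bond in the alkyne and a ring bond in the product. The nitrogen-nitrogen bond stays in place, and the tert-butyl group, the methyl group, the chlorine and the hydrogen all stay on the atoms that carried them at the start.

Counted from the complex of the two partners, the energies are electronic, at B3LYP-D3(BJ)/def2-SVP in the gas phase; how far a bond has come is measured by the share made of its change in Wiberg bond order from end to end of the path. This step's barrier is 10.1 kcal/mol and its reaction energy -109.8 kcal/mol. The saddle point has C2-C9 at 2.42 Å (bond order 0.20) and N1-C7 at 2.41 Å (bond order 0.19). The 149 steps of its class, computed alike, have a median of 15% for how far the two forming bonds have come at the saddle point, and eight of ten lie between 13% and 17%; here it is 14% on the mean: this step lies at the lower edge of that span. Of these steps the half with a reaction energy of -107.9 kcal/mol or under has its saddle points at a median of 14%, the other half at 16%: in this class the two halves do not part clearly; this step is of the more downhill half. Its class beside two others computed alike, in the order of their median reaction energies; each gives that median and the median of how far the bonds have come at the saddle points: this step's own class, 149 steps: -107.9 kcal/mol, 15%; 614 steps of the kind a hetero-Diels-Alder reaction of a diene with a heterodienophile: -15.4 kcal/mol, 43%; 158 steps of the kind a loss of carbon monoxide from a furan-2,3-dione to an alpha-oxoketene: +18.8 kcal/mol, 69%.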